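At the reactant end of the path the molecule is an open chain with an azide at one end and a chlorinated benzene ring at the other, and the step is drawn as `Clc1ccccc1/[CH:3]=[CH:7]/[CH2:5][N:1]=[N+:9]=[N-:2]>>Clc1ccccc1[C@H:3]([N:2]=[N+:9]=[N-:1])[CH:7]=[CH2:5]`.

The step drawn here, read from left to right, is a [3,3]-sigmatropic shift of an allylic azide (Winstein rearrangement).

Read the left side atom by atom. The six atoms N2, N9, N1, C5, C7 and C3 form an unbranched chain. N2 is the terminal azide nitrogen and is bonded to N9 alone, N9 is the central azide nitrogen, and N1 links the azide to the methylene carbon C5. C5 is joined to C7 by a single bond, and C7 is joined to C3 by a double bond. C3 carries the benzene ring, and the chlorine stands on the ring carbon next to the one that bears C3.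

The right side has the same atoms in a new arrangement. N2-C3 forms and N1-C5 breaks. C5-C7 rises to a double bond and C7-C3 drops to a single bond. C5 is now the methylene end of a vinyl group, and C3 has become a stereocentre that carries hydrogen, the azide, the ring and that vinyl group. One bond forms and one breaks: the forming bond joins the two ends of the six-atom chain, and the breaking bond lies in its middle.

The level is B3LYP-D3(BJ)/def2-SVP in the gas phase and the energies are given in electronic energy, unless something else is named; a barrier is counted from the minimum at the reactant end of the path. For the bonds, by bond order is meant the Wiberg bond order in the IAO basis. Take N2-C3 and N1-C5 as the pair to look at: 1% into the stretch of the path in which the bonds change, the electronic energy at B3LYP-D3(BJ)/def2-SVP in the gas phase stands at 8.9 kcal/mol above the minimum at the reactant end of the path; N2-C3 is 2.64 Å long (bond order 0.04), N1-C5 is 1.54 Å long (0.88).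

Do N1-C5 and N2-C3 change together, or one after the other? Along the path N1-C5 changes before N2-C3. Along the path the bonds change in one stage. For the bond that breaks, N1-C5 reaches half of its change at 36% of the stretch of the path in which the bonds change. For the bond that forms, N2-C3 reaches half of its change at 63% of that stretch.

Where does the transition state lie? The transition state comes at 52% of that stretch. Judged by how far the bond changes have come at the transition state, 54% on average (under 40% early, over 60% late), the transition state is central; the per cent of the stretch says where it lies on the way, which is another measure.

How high is that saddle point? The climb comes out as a 25.3 kcal/mol barrier in electronic energy above the minimum at the reactant end of the path at B3LYP-D3(BJ)/def2-SVP in the gas phase. Beside it stands a 27.9 kcal/mol barrier in electronic energy above the minimum at the reactant end of the path at ωB97M-V/def2-TZVP//B3LYP-D3(BJ)/def2-SVP in the gas phase.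

Which atoms carry the change at the saddle point? Look at N2 and C3, then at N1 and C5: 52% into the stretch of the path in which the bonds change, the electronic energy at B3LYP-D3(BJ)/def2-SVP in the gas phase stands at 25.3 kcal/mol above the minimum at the reactant end of the path; N2-C3 is 2.13 Å long (bond order 0.34), N1-C5 is 2.24 Å long (0.28).

The point at 52% of that stretch is not the path's end: its energy stands 21.8 kcal/mol above the minimum at the product end of the path. Between reactant and product the calculation gives a reaction energy in electronic energy between the minima at the two ends of the path at B3LYP-D3(BJ)/def2-SVP in the gas phase that comes to 3.5 kcal/mol.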